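Start with the ring of five reacting atoms at the saddle point, the ring in which the bonds change, and read its atoms off the reaction as drawn: `CC(C)[N:6]=[N+:1]=[N-:5].COC[C:7]#[N:9]>>COC[c:7]1[n:6](C(C)C)[n:1][n:5][n:9]1`. The step drawn here, read from left to right, is a 1,3-dipolar cycloaddition of an organic azide to a cyano group. What does each molecule bring to that ring? The azide `CC(C)[N:6]=[N+:1]=[N-:5]` brings a chain of three nitrogens: N6, N1 and N5. You see N6 carrying the isopropyl group through its central carbon, and joined to N1 by a drawn double bond. N1 has a formal plus charge and is joined by a second drawn double bond to N5, the terminal nitrogen, which has a formal minus charge and no substituent. The nitrile `COC[C:7]#[N:9]` brings two atoms, C7 and N9, joined by a triple bond. C7 carries the methoxymethyl group, a methylene bonded to the ether oxygen, which bears a methyl group; N9 is the bare end of the cyano group. Which bonds must form? Two: N6-C7 forms between the substituted end of the azide and the carbon of the cyano group, and N5-N9 forms between the terminal nitrogen and the nitrogen of the cyano group. The product `COC[c:7]1[n:9][n:5][n:1][n:6]1C(C)C` is a tetrazole with no formal charge: C7 now bears N6, N9 and the methoxymethyl group, and N6 bears C7, N1 and the isopropyl group. In the steps of this class two molecules meet at the saddle point; either barrier is a height above the separated molecules; energies, harmonic frequencies and geometries are from B3LYP-D3(BJ)/def2-SVP, each gas ideal, 1 atm, 298.15 K. A Gibbs free energy of activation adds to the electronic barrier the changes in zero-point energy, thermal enthalpy and, times minus the temperature, entropy. The electronic barrier of this step, 16.1 kcal/mol, becomes 29.1 kcal/mol in free energy: the correction amounts to +13.0 kcal/mol. Two molecules become one unit at the saddle point, so free motion turns into vibration: the entropy term alone comes to +12.5 kcal/mol. Over 31 counted steps of the class: a median correction of +13.6 kcal/mol, +12.8 kcal/mol to +14.3 kcal/mol for four in five; this step's correction lies inside that range. With only the electronic barrier of a further step in hand: add 13.6 kcal/mol, keep 0.8 kcal/mol as margin; at least four of five counted steps lay inside. The rule's answer for this step is 29.7 kcal/mol, the calculated barrier 29.1 kcal/mol; they part by 0.6 kcal/mol: inside the margin.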